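I start from the drawing: `c1nc(c2c(n1)n([C@@H]1O[C@@H]([C@@H]([NH2+:2][C@@:6]([O-:1])(Oc3ccccc3)OC(C)(C)C)[C@H]1O)C(NC)=O)cn2)NC.[O:8]=[c:11]1cccc[nH:3]1>>c1(O[C@:6]([OH:1])([NH:2][C@H]2[C@@H](O)[C@@H](O[C@@H]2C(NC)=O)n2c3ncnc(NC)c3nc2)OC(C)(C)C)ccccc1.c1cc[n:3][c:11](c1)[OH:8]`. The forecaster's first thought on seeing it was that such a charge-separated adduct should be poorly stabilised in the gas phase. The drawing shows a proton relay by way of 2-pyridone which converts a zwitterionic tetrahedral adduct into the neutral form.

I read the reactants atom by atom. C6 carries four groups: O1 with its negative charge, N2 with its positive charge, a phenoxy oxygen and a tert-butoxy oxygen. N2 holds two hydrogens, and one of them is H2. N2 also sits on a five-membered ring that contains one oxygen. In the pyridone, N3 bears H3, and C11 next to it bears O8. On the product side, O1 bears the former H3 and O8 bears the former H2. N2 keeps one hydrogen and carries no charge. I commit to the list of bonds. O1-H3 forms. H2-O8 forms. N2-H2 breaks. N3-H3 breaks.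

Now the forecaster's reasoning on the energy. It reasoned that neutralising the two charges should release a great deal of energy. It expected this even after the cost of moving the pyridone to its hydroxy tautomer. The forecaster concluded that the step should be strongly downhill with an early barrier. The forecaster thought that the relay was somewhat tight across C6. It reasoned that this tightness might add to the barrier. Even so, it expected an easy step.

Then its reasoning on the protons. The forecaster expected the two transfers to be concerted but uneven. It reasoned that O1 was by far the strongest base present. It reasoned too that the N3-H3 bond was fairly acidic. It expected H3 to move first for those reasons. It pictured H3 beyond the midpoint at the saddle point, lying closer to O1 than to N3. It pictured N3-H3 as long there and O1-H3 as short.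

I have one barrier and two lengths to check. Now the calculation. Gas-phase electronic energy is meant, counted from the starting minimum; in that minimum the molecules lie together as a single complex. Behind coordinates and energies stands the neural network potential OrbMol v2.

I take the energy of the whole step now: the calculation arrives at a -2.4 kcal/mol reaction energy between the minima at either end, where the products remain together as one complex. At this level, and between these minima, the step is less downhill than the forecaster expected. How high is the saddle point? Here I find a barrier that comes to 4.2 kcal/mol. The blind forecast of 3.0 kcal/mol for the barrier lies 1.2 kcal/mol under the calculated value. The barrier starts from one conformer and arrangement of the partners, and a lower one is not ruled out.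

Next I want the bonds at the saddle point. Bond orders are of Wiberg's kind, computed with GFN2-xTB. The two carbon-oxygen bonds show C6-O1 with a bond order of 1.25 at the saddle and O8-C11 with a bond order of 1.32. Around H2 I have N2-H2 with a bond order of 0.39 and H2-O8 with a bond order of 0.48. Around H3 I have N3-H3 with a bond order of 0.71 and O1-H3 with a bond order of 0.18.

Now the lengths around H2. In the reactant I find N2-H2 at 1.05 Å at the start of the path. The transition state has N2-H2 of length 1.33 Å in the transition structure and H2-O8 at 1.18 Å in the transition state. In the product I find H2-O8 of length 0.99 Å at the product end.

Then H3. In the reactant I read N3-H3 at 1.04 Å at the reactant end. The transition state has N3-H3 at 1.09 Å at the saddle. The forecast of 1.35 Å for N3-H3 is 0.26 Å longer than the calculated value. The other side of H3 remains. The product holds O1-H3 at 1.00 Å at the path's product end. At the saddle point I read O1-H3 at 1.49 Å at the saddle point. The forecast of 1.15 Å for O1-H3 is 0.34 Å shorter than the calculated value. The guess that H3 would move first does not hold: H2 leads at the saddle point, and H3 still lies closer to N3 than to O1. The potential mimics ωB97M-V/def2-TZVPD. The energy of the saddle point was lowered by three tenths of a kcal/mol, to agree with DFT on like steps. Zero-point energy is missing from the electronic energies, and a hydrogen moves in this step.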